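`O=[C:1]1[CH2:7][C:5](c2cccc(F)c2)=[C:4](Cl)[CH2:9][O:3]1`

Note to self on this cyclic ester. The ring counts six atoms, five carbons and one oxygen. The carbonyl carbon C1 carries its outer oxygen and is bonded to the ring oxygen O3 and to the methylene C7. O3 is also bonded to a second methylene, C9. The ring's double bond joins C4, which carries chlorine, to C5, which carries a meta-fluorophenyl ring. Each methylene therefore sits beside one alkene carbon: C7 beside C5, and C9 beside C4.

As drawn, the step is `O=[C:1]1[CH2:7][C:5](c2cccc(F)c2)=[C:4](Cl)[CH2:9][O:3]1>>O=[C:1]=[O:3].Fc1cccc([C:5](=[CH2:7])[C:4](Cl)=[CH2:9])c1`.

Reading across the arrow, C7-C1 breaks and C9-O3 breaks. C7-C5, C4-C9 and O3-C1 each rise to a double bond, while C5-C4 drops to a single bond.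

The step drawn here, read from left to right, is a retro-hetero-Diels-Alder loss of carbon dioxide from a 3,6-dihydro-2-pyranone to a diene.

The forecaster reasoned that two sigma bonds would have to break before the stabilisation from carbon dioxide and the conjugated diene came back. That cost was what it expected to set the barrier. The forecaster expected the aryl ring on C5 to conjugate with the growing diene and to ease the barrier somewhat. The forecaster expected the loss of the ester linkage to be offset by carbon dioxide and the aryl-extended diene, so that the reaction energy should come out on the downhill side.

Now for the energies. Energies are given in electronic energy at ωB97M-V/def2-TZVP//B3LYP-D3(BJ)/def2-SVP in the gas phase, unless something else is named, and a barrier is counted from the reactant at its lowest located minimum. The step has to clear a barrier of 45.5 kcal/mol in electronic energy above the reactant at its lowest located minimum at ωB97M-V/def2-TZVP//B3LYP-D3(BJ)/def2-SVP in the gas phase. Concerning the barrier, the blind forecast of 38.0 kcal/mol for the barrier in electronic energy above the reactant at its lowest located minimum at ωB97M-V/def2-TZVP//B3LYP-D3(BJ)/def2-SVP in the gas phase was 7.5 kcal/mol too low.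

Next in the walk through the kinds of energy comes a barrier of 43.0 kcal/mol in electronic energy with zero-point energy above the reactant at its lowest located minimum at ωB97M-V/def2-TZVP//B3LYP-D3(BJ)/def2-SVP in the gas phase. Thermal corrections then bring a barrier of 43.0 kcal/mol in enthalpy above the reactant at its lowest located minimum at ωB97M-V/def2-TZVP//B3LYP-D3(BJ)/def2-SVP in the gas phase.

The free energy of activation is the free-energy gap between the transition state and the reactant, the quantity that transition-state theory turns into a rate.

The plain harmonic treatment gives a barrier of 43.5 kcal/mol in free energy (harmonic, 1 atm) above the reactant at its lowest located minimum at ωB97M-V/def2-TZVP//B3LYP-D3(BJ)/def2-SVP in the gas phase. Changing how the low modes are handled gives a barrier of 43.3 kcal/mol in free energy (low modes after Grimme, 1 atm) above the reactant at its lowest located minimum at ωB97M-V/def2-TZVP//B3LYP-D3(BJ)/def2-SVP in the gas phase. With the other standard state, the two treatments give a barrier of 43.5 kcal/mol in free energy (harmonic, 1 M) above the reactant at its lowest located minimum at ωB97M-V/def2-TZVP//B3LYP-D3(BJ)/def2-SVP in the gas phase and a barrier of 43.3 kcal/mol in free energy (low modes after Grimme, 1 M) above the reactant at its lowest located minimum at ωB97M-V/def2-TZVP//B3LYP-D3(BJ)/def2-SVP in the gas phase.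

Last comes where the step leads. The path ends with a reaction energy in electronic energy between the minima at the two ends of the path at ωB97M-V/def2-TZVP//B3LYP-D3(BJ)/def2-SVP in the gas phase that comes to -1.8 kcal/mol. The geometry method has a reaction energy in electronic energy between the minima at the two ends of the path at B3LYP-D3(BJ)/def2-SVP in the gas phase that comes to -2.0 kcal/mol. The separated products show a reaction energy in electronic energy between the separate, relaxed molecules of the two sides at ωB97M-V/def2-TZVP//B3LYP-D3(BJ)/def2-SVP in the gas phase that comes to 1.2 kcal/mol. The blind forecast of -6.0 kcal/mol for the reaction energy in electronic energy between the separate, relaxed molecules of the two sides at ωB97M-V/def2-TZVP//B3LYP-D3(BJ)/def2-SVP in the gas phase was 7.2 kcal/mol too low.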